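The groups around the reacting atoms can be read straight off the drawing: `[OH+]=C([CH:4]=[CH2:3])/[CH:2]=[CH:7]/c1cccc(C(F)(F)F)c1>>OC1=[CH:2][C@@H:7](c2cccc(C(F)(F)F)c2)[CH2:3][CH+:4]1`. As drawn, from left to right, this step is a Nazarov cyclisation.

The reactant is a ketone with a proton on its oxygen, and the positive charge is drawn on that oxygen. The carbonyl carbon has no label and carries two alkenes. On one side stands a vinyl group: C4 bears one hydrogen and is joined to the carbonyl carbon, and C3 is the methylene end, with two hydrogens. On the other side stands a substituted alkene: C2 bears one hydrogen and is joined to the carbonyl carbon, and C7 bears one hydrogen and an aryl ring. That ring is a phenyl ring with a trifluoromethyl group meta to the point where C7 is attached. Across the C2-C7 double bond, the aryl ring and the carbonyl carbon are drawn trans. The two alkene ends that meet are therefore C3, which carries hydrogens alone, and C7, which carries the aryl ring.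

C3-C7 forms and joins those two ends. C3-C4 drops to a single bond, and C2-C7 drops to a single bond. The product holds a new five-membered carbon ring, closed by C3-C7. The old carbonyl carbon now bears a hydroxyl group and a double bond to C2, which gives an enol. C7 is a stereocentre with its hydrogen and its aryl ring, C3 is a ring methylene, and C4 bears one hydrogen and the positive charge as drawn.

In this class one molecule passes through the saddle point; level, geometries and harmonic frequencies: B3LYP-D3(BJ)/def2-SVP, gas phase; both barriers count from the reactant at its lowest located minimum. The energy that vibrations keep at absolute zero, the zero-point energy, differs between starting point and saddle point: that difference is added. A correction of -0.9 kcal/mol leads from 26.7 kcal/mol in electronic energy to 25.8 kcal/mol with zero-point energy. Over 133 counted reactions of the class: a median of -0.8 kcal/mol, -1.0 kcal/mol to -0.5 kcal/mol for four in five. What to try on a further reaction of the class: take off 0.8 kcal/mol, allow a margin of 0.3 kcal/mol; at least four cases in five stayed inside that. What the median correction gives here, 25.9 kcal/mol, misses the computed 25.8 kcal/mol by 0.1 kcal/mol: inside the margin.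

How often such an estimate holds was counted on some computed cases of the class; for further cases it may hold less often.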